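Trust nothing that is not drawn: `C[C:2](=[O:5])[C@@H:6](CC#N)[SiH3:1]>>C/[C:2]([O:5][SiH3:1])=[CH:6]\CC#N`. On the left, C6 carries the silyl group Si1, one hydrogen and a cyanomethyl group, and it stands next to the carbonyl carbon C2. C2 carries a methyl group and the oxygen O5. A methylene separates the cyano group from C6. Si1 carries three hydrogens on both sides, and C6 keeps its one hydrogen. On the right, O5 is bound to C2 and Si1. Si1-C6 breaks and Si1-O5 forms, C6-C2 rises to a double bond and C2-O5 drops to a single bond. As drawn, from left to right, this step is a 1,3-shift of a silyl group from carbon to oxygen.

What does the drawing leave open? The route of silicon from carbon to oxygen. The forecaster pictured Si1 bridging C6 and O5, with silicon accepting the oxygen lone pair while still bound to C6. The forecaster reasoned that this lone pair would attack silicon first, so Si1-O5 should change before Si1-C6. With the new bond forming while the old one stretches, the path should run in a single stage through one transition state with no intermediate. The transition state should lie near the middle of the path. The forecaster argued that the shift would require considerable bond reorganisation, so the barrier should pay for that reorganisation.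

Now the claims can be tested one at a time. From here on, energies are given in electronic energy at B3LYP-D3(BJ)/def2-SVP in the gas phase, unless something else is named, and a barrier is counted from the minimum at the reactant end of the path. In the same way, bond orders are Wiberg bond orders in the IAO basis and charges are IAO charges.

Where do Si1, O5 and C6 stand at the opening of the stretch? At 2% of the stretch of the path in which the bonds change the electronic energy at B3LYP-D3(BJ)/def2-SVP in the gas phase is 4.6 kcal/mol above the minimum at the reactant end of the path, with Si1-O5 at 2.51 Å (bond order 0.08), Si1-C6 at 1.96 Å (0.83).

Where does the saddle lie? The transition state lies at 59% of the stretch of the path in which the bonds change. The blind forecast that the transition state would be central holds: judged by how far the bond changes have come at the transition state, 56% on average (under 40% early, over 60% late), the transition state is central; the per cent of the stretch says where it lies on the way, which is another measure.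

Do Si1-O5 and Si1-C6 change one after the other? Si1-O5 is half changed at 54% of the stretch of the path in which the bonds change, and Si1-C6 is half changed at 56% of that stretch. On the sequence: the blind forecast that Si1-O5 would change before Si1-C6 along the path stays open: the calculation does not settle it.

And the course of the path as a whole? The forecast that the path would run in one stage holds: along the path the bonds change in one stage.

How high is the climb? The calculation has a barrier of 23.7 kcal/mol in electronic energy above the minimum at the reactant end of the path at ωB97M-V/def2-TZVP//B3LYP-D3(BJ)/def2-SVP in the gas phase. Beside it stands a barrier of 27.3 kcal/mol in electronic energy above the minimum at the reactant end of the path at B3LYP-D3(BJ)/def2-SVP in the gas phase. The blind forecast of 30.0 kcal/mol for the barrier in electronic energy above the minimum at the reactant end of the path at B3LYP-D3(BJ)/def2-SVP in the gas phase came out 2.7 kcal/mol too high.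

Past the saddle, how do Si1-O5 and Si1-C6 stand? At 74% of the stretch of the path in which the bonds change the electronic energy at B3LYP-D3(BJ)/def2-SVP in the gas phase is 22.3 kcal/mol above the minimum at the reactant end of the path, with Si1-O5 at 1.81 Å (bond order 0.63), Si1-C6 at 2.41 Å (0.17).

At 74% of that stretch the path is not yet at its end: the energy there lies 30.4 kcal/mol above the minimum at the product end of the path. The calculation gives a reaction energy in electronic energy between the minima at the two ends of the path at B3LYP-D3(BJ)/def2-SVP in the gas phase that comes to -8.1 kcal/mol.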